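Look at the groups around the reacting atoms in `c1ccc([C:8]#[N+:9][CH2-:4])cc1.COCC[C:3]#[CH:7]>>COCC[C:3]1=[CH:7][C:8](c2ccccc2)=[N:9][CH2:4]1`. What sits where? On the left, C8 carries a phenyl ring and a triple bond to N9. N9 carries the formal positive charge and is joined to C4, a methylene end with the formal negative charge. On the right, C3 carries a chain with an ether oxygen, and C7 carries only a hydrogen. Which bonds must form? Those are C8-C7 and C4-C3. The product is a five-membered ring. As drawn, from left to right, this step is a 1,3-dipolar cycloaddition of a nitrile ylide to an alkyne.

What should you expect from the structures alone? The forecaster reasoned that the ylide has high-lying frontier orbitals and would act as a strong nucleophile at C4. It expected the phenyl group to temper that reactivity slightly. The forecaster judged the alkyne a rather neutral partner. From those points the forecaster inferred a height for the barrier. For the energy of the whole step, it reasoned that two pi bonds would be exchanged for two sigma bonds. It expected energy to be released as the charge-separated ylide became a neutral cyclic imine.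

Now to the calculation. What follows is electronic energy at ωB97M-V/def2-TZVP on geometries from B3LYP-D3(BJ)/def2-SVP in the gas phase wherever nothing else is named, with each barrier counted from the separated molecules. How high is the climb? The calculation gives a barrier in electronic energy above the separated molecules at ωB97M-V/def2-TZVP//B3LYP-D3(BJ)/def2-SVP in the gas phase that comes to 11.4 kcal/mol. The blind forecast of 10.0 kcal/mol for the barrier in electronic energy above the separated molecules at ωB97M-V/def2-TZVP//B3LYP-D3(BJ)/def2-SVP in the gas phase came out 1.4 kcal/mol too low, which counts as a hit.

Which number you quote depends on the kind of energy. Take zero-point energy next, and you arrive at a barrier in electronic energy with zero-point energy above the separated molecules at ωB97M-V/def2-TZVP//B3LYP-D3(BJ)/def2-SVP in the gas phase that comes to 12.1 kcal/mol. Enthalpy brings a barrier in enthalpy above the separated molecules at ωB97M-V/def2-TZVP//B3LYP-D3(BJ)/def2-SVP in the gas phase that comes to 11.9 kcal/mol. The next quantity is the activation term that a rate depends on: the gap between the saddle point and the starting molecules at a given temperature, thermal motion included. The harmonic treatment gives you a barrier in free energy (harmonic, 1 atm) above the separated molecules at ωB97M-V/def2-TZVP//B3LYP-D3(BJ)/def2-SVP in the gas phase that comes to 23.4 kcal/mol. Treat the low modes after Grimme, and you have a barrier in free energy (low modes after Grimme, 1 atm) above the separated molecules at ωB97M-V/def2-TZVP//B3LYP-D3(BJ)/def2-SVP in the gas phase that comes to 25.1 kcal/mol. What does the standard state do? The harmonic treatment now yields a barrier in free energy (harmonic, 1 M) above the separated molecules at ωB97M-V/def2-TZVP//B3LYP-D3(BJ)/def2-SVP in the gas phase that comes to 21.5 kcal/mol. Grimme's low modes then give a barrier in free energy (low modes after Grimme, 1 M) above the separated molecules at ωB97M-V/def2-TZVP//B3LYP-D3(BJ)/def2-SVP in the gas phase that comes to 23.2 kcal/mol.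

Where does the step lead? The path shows a -89.4 kcal/mol reaction energy in electronic energy between the minima at the two ends of the path at B3LYP-D3(BJ)/def2-SVP in the gas phase. The single-point energies show a -93.2 kcal/mol reaction energy in electronic energy between the minima at the two ends of the path at ωB97M-V/def2-TZVP//B3LYP-D3(BJ)/def2-SVP in the gas phase. The separate molecules show a -96.6 kcal/mol reaction energy in electronic energy between the separate, relaxed molecules of the two sides at ωB97M-V/def2-TZVP//B3LYP-D3(BJ)/def2-SVP in the gas phase. The blind forecast of -65.0 kcal/mol for the reaction energy in electronic energy between the separate, relaxed molecules of the two sides at ωB97M-V/def2-TZVP//B3LYP-D3(BJ)/def2-SVP in the gas phase came out 31.6 kcal/mol too high.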